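Let us put the step on the board: `COC(=O)C1C(/C(=C/c2c[nH]c3c2cccn3)OC=1N([C:2](=[O:3])[O:7][C:9]([CH3:4])(C)C)c1ccc2cn[nH]c2c1)=O>>C1(/OC(N(c2ccc3c(c2)[nH]nc3)[C:2](=[O:7])[OH:3])=C(C1=O)C(OC)=O)=C/c1c[nH]c2ncccc21.C[C:9](C)=[CH2:4]`.

Look at C2 first. It is a carbonyl carbon, double-bonded to O3 and single-bonded to O7, and its third neighbour is a nitrogen. That nitrogen carries two further groups: a fused bicyclic aryl group and a carbon of the oxygen-containing ring, whose neighbour in the ring bears the methyl ester group. O7 leads on to C9, a quaternary carbon with three methyl groups. One of these methyl groups is C4, and H4 is one of its hydrogens.

Now we compare the two sides of the board. On the right, the former H4 stands on O3, and C9 and C4 share a double bond in the alkene. So O3-H4 forms, while O7-C9 and C4-H4 break. In the same step C2-O3 falls to a single bond, and both C2-O7 and C9-C4 rise to double bonds.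

As drawn, the step is a loss of isobutene from a tert-butyl carbamate.

What is open? How long are the three bonds at the transition state, and where does H4 stand between C4 and O3?

The two bonds that break give us reference lengths, with O7-C9 measuring 1.48 Å at the path's reactant end and C4-H4 measuring 1.09 Å at the start of the path. Against those we set O3-H4 at 1.44 Å and O7-C9 at 2.29 Å and C4-H4 at 1.24 Å at the saddle point. The new bond has its reference as well, with O3-H4 at 0.98 Å at the product end of the path.

Lengths leave open how much bonding each pair of atoms shares, so we turn to a second measure. Bond orders are Wiberg values, by GFN2-xTB. How much of each of the three drawn bonds is present at the transition state? The computation gives a bond order of 0.14 for O7-C9 at the saddle point, next to a bond order of 0.56 for C4-H4 and a bond order of 0.25 for O3-H4. And what of the three bonds whose drawn order differs between the two sides? Here we read a bond order of 1.40 for C2-O3, a bond order of 1.52 for C2-O7 and a bond order of 1.37 for C9-C4.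

That leaves the energy. What is the barrier, and where does the step finish?

OrbMol v2 (a neural network potential) supplied the coordinates and energies. The potential was fitted to ωB97M-V in def2-TZVPD. A small network taught on related steps at the potential's target DFT level corrected each electronic energy. Energies are gas-phase electronic energy, measured from the reactant-side minimum.

The climb comes out as a 39.6 kcal/mol barrier. For the step as a whole, we have a 12.5 kcal/mol reaction energy from one end of the path to the other, where the products stay together as one complex. The path was followed from one initial conformer. Electronic energies include no zero-point energy, and a hydrogen moves in this step.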